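Look at the step as drawn: `COc1ccc(C[CH:1]C(C)C)cc1C(=O)NCc1ccc(C(F)(F)F)cc1.N#C[CH:5]=[CH2:7]>>COc1ccc(C[C@H:1](C(C)C)[CH2:7][CH:5]C#N)cc1C(=O)NCc1ccc(C(F)(F)F)cc1`. What sits on the reacting atoms? In the substrate, C1 is the radical carbon. It carries one hydrogen, an isopropyl group and a methylene group that links it to the aromatic ring. That ring bears a methoxy group and an amide, whose nitrogen carries a benzyl group with a trifluoromethyl substituent. In the acrylonitrile, C7 is the methylene end of the double bond, and its neighbour C5 carries the cyano group.

As drawn, the step is an addition of a carbon radical to an alkene bearing an acceptor group.

Which bonds change? One new bond forms, C1-C7, and C7-C5 drops to a single bond. On the right-hand side, C5 is the radical carbon, next to the cyano group.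

Now put your questions to the transition state. How far apart are C1 and C7 there? How long is C7-C5? And what does the step cost, and where does it come out?

Take the geometry. The computed structure shows a C1-C7 separation of 2.30 Å at the saddle, with C7-C5 at 1.36 Å in the transition structure. Set beside that C7-C5 measuring 1.33 Å at the start of the path. On the other side of the step you find C1-C7 at 1.54 Å in the path's last minimum, with a C7-C5 length of 1.49 Å at the path's product end.

Now the energies. For these, barriers count from the two partners' complex, as gas-phase free energy (low modes treated after Grimme, at 298 K and 1 atm). The source of both geometries and energies is a neural network potential, OrbMol v2. How high is the climb? This step has an 8.4 kcal/mol barrier. And the balance of the step? The computation shows a reaction energy of -21.3 kcal/mol, between the two end minima. The start is one located arrangement of the partners, in one conformer, which need not be the lowest. The potential aims to copy ωB97M-V with def2-TZVPD.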